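`O=[c:2]1[c:3](O)[c:9](O)[c:5]1=O`

Let us start with the ring in which the bonds change: four carbons, C2, C3, C9 and C5, each joined to the next and C5 joined back to C2. That is the whole carbon skeleton of our reactant, `O=[c:2]1[c:3](O)[c:9](O)[c:5]1=O`. C2 and C5 each carry a carbonyl oxygen, C3 and C9 each carry a hydroxyl group. The product we draw beside it is an open chain, `O=[C:2]=[C:3](O)[C:9](O)=[C:5]=O`.

We go round the ring bond by bond. C2-C5, the bond between the two carbonyl carbons, breaks. C3-C2 rises to a double bond, and on the other side C9-C5 rises to a double bond as well. C3-C9, between the two hydroxyl-bearing carbons, drops to a single bond. No atom leaves, no hydrogen moves, and both carbonyl oxygens stay where they are, so each end of the chain now has a carbon that is doubly bonded on both sides. At the saddle point the reacting atoms form a ring of four atoms, the same four carbons we began with.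

Now we want a height for this step, and here we have to be careful about what we are quoting. The saddle point and the minima on both sides of it were optimised at B3LYP-D3(BJ)/def2-SVP, and the other levels are single points on those structures. For the bookkeeping, energies are given in electronic energy at B3LYP-D3(BJ)/def2-SVP in the gas phase, unless something else is named, and a barrier is counted from the minimum at the reactant end of the path.

What is open, then? How much does the barrier move when we keep the structures and change the level? Which way does each change take it? And what does the dispersion term do by itself?

We take the dispersion term to begin with, staying with the geometry's own basis set: at B3LYP-D3(BJ)/def2-SVP, in electronic energy, the D3(BJ) dispersion term moves the barrier, counted from the minimum at the reactant end of the path, by 0.4 kcal/mol, which counts as about the same.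

Then we leave that level for the next one on our board. The calculation gives a clear shift here: set against B3LYP-D3(BJ)/def2-SVP, M06-2X/def2-TZVP//B3LYP-D3(BJ)/def2-SVP raises the barrier, counted from the minimum at the reactant end of the path, by 3.4 kcal/mol, both in electronic energy in the gas phase.

The remaining level comes next. Set against B3LYP-D3(BJ)/def2-SVP, ωB97M-V/def2-TZVP//B3LYP-D3(BJ)/def2-SVP raises the barrier, counted from the minimum at the reactant end of the path, by 4.2 kcal/mol, both in electronic energy in the gas phase.

With the shifts written down, we can put the barriers themselves underneath, in the same order of levels. According to the calculation, keeping the structures of the saddle point and of the minima on both sides as B3LYP-D3(BJ)/def2-SVP gave them, the barrier in electronic energy above the minimum at the reactant end of the path in the gas phase is 32.6 kcal/mol at B3LYP-D3(BJ)/def2-SVP, 33.0 kcal/mol at B3LYP/def2-SVP, 36.0 kcal/mol at M06-2X/def2-TZVP and 36.8 kcal/mol at ωB97M-V/def2-TZVP.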